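The bonds to be made and broken are named by the atom labels of the reaction as drawn: `[BH3-:7][NH3+:3].C[C:1](C)=[N:4]c1ccccc1Cl>>[BH2:7][NH2:3].C[CH:1](C)[NH:4]c1ccccc1Cl`. As drawn, from left to right, this step is a transfer of two hydrogens from an amine borane to an imine. Two bonds form, H3-N4 and H7-C1, and two break, H3-N3 and B7-H7. The amine borane `[BH3-:7][NH3+:3]` has a core of two heavy atoms: boron B7 and nitrogen N3 are joined by a single bond, and the drawing puts a formal negative charge on B7 and a formal positive charge on N3. B7 carries three hydrogens, and H7 is the one transferred. N3 also carries three, and H3 is the one transferred. The remaining two hydrogens on each of these atoms stay in place. The imine `C[C:1](C)=[N:4]c1ccccc1Cl` has a double bond between C1 and N4. C1 bears two methyl groups and no hydrogen. N4 also bears no hydrogen; its substituent is a six-membered benzene ring with a chlorine atom on the ring carbon next to the one bonded to N4. H3 passes from nitrogen N3 to nitrogen N4, and H7 passes from boron B7 to carbon C1, so each atom of the imine double bond receives one hydrogen. C1-N4 drops to a single bond. In the amine `C[CH:1](C)[NH:4]c1ccccc1Cl`, C1 now bears the former H7 and N4 now bears the former H3. In `[BH2:7][NH2:3]`, B7 and N3 each bear two hydrogens, and the drawing shows no formal charge on either atom. Electronic energies in the gas phase, barriers from the separated molecules; both levels on geometries from B3LYP-D3(BJ)/def2-SVP. Between M06-2X/def2-TZVP and ωB97M-V/def2-TZVP this step's barrier moves by +2.0 kcal/mol: from 12.4 kcal/mol to 14.4 kcal/mol. Its class, 52 steps computed alike, has a median of +1.5 kcal/mol for that change, with eight of ten from +0.8 kcal/mol to +2.1 kcal/mol: this step lies inside that span. A next step of this class computed alike: its barrier at M06-2X/def2-TZVP plus the class's median, give or take 0.7 kcal/mol, is what to expect at ωB97M-V/def2-TZVP: it held in eight of ten or more of these steps. On this step itself 12.4 kcal/mol with the median added gives 13.9 kcal/mol, 0.5 kcal/mol from the 14.4 kcal/mol at ωB97M-V/def2-TZVP: within that allowance; taken as it is, the barrier at M06-2X/def2-TZVP misses that at ωB97M-V/def2-TZVP by 2.0 kcal/mol; this step is itself among the 52 steps counted.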